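Two bonds of `C[c:9]1[o:5][n:4][c:6](N)[c:1]1N` have to go: C6-C1 breaks and C9-O5 breaks. No bond between two separate atoms has to be made. What is left of the molecule once both are gone?

The drawn structures answer that. C6, N4 and O5 stay joined and leave as `[NH2+]=[C-:6][N:4]=[O:5]`, with the amino group that C6 carried. C9 and C1 stay joined and leave as `C[C:9]#[C:1]N`, where C9 keeps its methyl group and C1 its amino group. In the drawing, C9-C1 ends as a triple bond, N4-C6 ends as a single bond, and O5-N4 rises to a double bond, as does the bond from C6 to its amino nitrogen. The whole change is `C[c:9]1[o:5][n:4][c:6](N)[c:1]1N>>[NH2+]=[C-:6][N:4]=[O:5].C[C:9]#[C:1]N`.

How are the reacting atoms arranged at the top of the path? At the saddle point the reacting atoms C1, C6, N4, O5 and C9 form a ring of five atoms.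

Where were the geometries found? The saddle point and the minima on both sides of it were optimised at B3LYP-D3(BJ)/def2-SVP in the gas phase. The other two levels are single points on those geometries.

How high is the climb, and how does its height move when the level is changed? A convention is needed before any energy is named: barriers are counted from the minimum at the reactant end of the path; unless something else is named they are given in electronic energy, in the gas phase, at B3LYP-D3(BJ)/def2-SVP.

What does the change to the second level do? The calculation gives a shift: in electronic energy in the gas phase, the change from B3LYP-D3(BJ)/def2-SVP to M06-2X/def2-TZVP//B3LYP-D3(BJ)/def2-SVP raises the barrier, counted from the minimum at the reactant end of the path, by 6.7 kcal/mol.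

And the change to the third level? Here the calculation finds that, in electronic energy in the gas phase, the change from B3LYP-D3(BJ)/def2-SVP to ωB97M-V/def2-TZVP//B3LYP-D3(BJ)/def2-SVP raises the barrier, counted from the minimum at the reactant end of the path, by 9.5 kcal/mol.

Which barriers stand behind these two shifts? At the geometry's own level the calculation gives a 96.0 kcal/mol barrier in electronic energy above the minimum at the reactant end of the path at B3LYP-D3(BJ)/def2-SVP in the gas phase. At the second level it gives a 102.6 kcal/mol barrier in electronic energy above the minimum at the reactant end of the path at M06-2X/def2-TZVP//B3LYP-D3(BJ)/def2-SVP in the gas phase. At the third level it gives a 105.4 kcal/mol barrier in electronic energy above the minimum at the reactant end of the path at ωB97M-V/def2-TZVP//B3LYP-D3(BJ)/def2-SVP in the gas phase.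

Where do the two fragments lie relative to the ring they came from? The same order of levels is kept. The calculation gives a reaction energy of 79.9 kcal/mol in electronic energy between the minima at the two ends of the path at B3LYP-D3(BJ)/def2-SVP in the gas phase. Next comes a reaction energy of 82.2 kcal/mol in electronic energy between the minima at the two ends of the path at M06-2X/def2-TZVP//B3LYP-D3(BJ)/def2-SVP in the gas phase. The series closes with a reaction energy of 87.5 kcal/mol in electronic energy between the minima at the two ends of the path at ωB97M-V/def2-TZVP//B3LYP-D3(BJ)/def2-SVP in the gas phase.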